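Question: for the double hydrogen transfer `[H]/N=[CH:1]/[CH3:2].[H]/[N:6]=[N:4]/[H]>>N=[C:1]=[CH2:2].[NH2:4][NH2:6]`, how high is the barrier, how long are the two new bonds to nitrogen at the saddle point, and where on the way from reactants to products does that saddle point lie?

The forecaster pictured, on seeing the structures, a group transfer in a ring of six atoms. It reasoned that the two bonds from carbon to hydrogen are costly to give up, and that the two new bonds from nitrogen to hydrogen should repay less than was spent. The forecaster argued that the cumulated product would gain little from conjugation, and that the double bond between the nitrogens would be sacrificed as well. The forecaster concluded that the step should cost energy, so the barrier would have to lie above that cost. It thought that transfers of this kind would carry an intrinsic barrier of their own, and the barrier was guessed on top of that. For the geometry, the forecaster inferred that the saddle point should look like the products, with the bonds to nitrogen largely made and the bonds to carbon much stretched. The forecaster mistakenly judged the methyl hydrogen to be the less acidic one (being α to the C=N bond, this hydrogen is more acidic than the one on C1), and it thought that the cumulene would develop late. The transfer from C1 was expected to run somewhat further than the one from C2, so H1-N4 should come out a little shorter than H2-N6. Both distances were expected to lie beyond an ordinary bond from nitrogen to hydrogen, and the transition state was guessed to be late.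

Now to the structures and the calculation. To fix the names, partner A is `[H]/N=[CH:1]/[CH3:2]`, which bears C1, C2, H1 and H2, and partner B is `[H]/[N:6]=[N:4]/[H]`, which bears N4 and N6. As drawn, H1-N4 forms and H2-N6 forms, while C1-H1 breaks and C2-H2 breaks. The reacting atoms close a ring of six atoms at the transition state, and the path runs in one stage.

Geometry comes next. On the side of C1, the optimised saddle point has an H1-N4 distance of 1.15 Å at the transition state, and this bond ends the path with an H1-N4 distance of 1.02 Å at the product end of the path. On this length, the blind forecast of 1.28 Å for H1-N4 at the transition state came out 0.13 Å too long, which counts as a hit. The hydrogen that leaves C2 is found with an H2-N6 distance of 1.38 Å. The forecast of 1.35 Å for H2-N6 came out 0.03 Å too short, which counts as a hit. The two bonds to carbon started out with a C1-H1 distance of 1.11 Å at the reactant end of the path and a C2-H2 distance of 1.10 Å. For their state at the saddle point, C2-H2 at the transition state, 1.30 Å, is shorter than C1-H1, 1.56 Å.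

How far has each bond come? For what follows, the charges are IAO charges and the bond orders are of Wiberg's kind, in the IAO basis, at B3LYP-D3(BJ)/def2-SVP. In the pair at C1, H1-N4 has made 71% of its change in bond order at the transition state and C1-H1 has made 72% of its change in bond order. In the pair at C2, H2-N6 has made 43% of its change in bond order and C2-H2 has made 42% of its change in bond order. Over all four, on average the four forming and breaking bonds stand at 57% of their change in bond order. As to the place of the saddle point on the path, the blind forecast that the transition state would be late does not hold: this is a central transition state. The two bonds that only change their order stand at a bond order of 1.28 for C2-C1 at the transition state and a bond order of 1.31 for N4-N6. Charge moves between the molecules too: partner A has given up 0.23 e of charge at the transition state.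

The energies remain. By convention, the level is ωB97M-V/def2-TZVP//B3LYP-D3(BJ)/def2-SVP in the gas phase and the energies are given in electronic energy, unless something else is named; a barrier is counted from the complex of the two partners. Between its two ends the step shows an 11.4 kcal/mol reaction energy in electronic energy between the minima at the two ends of the path at ωB97M-V/def2-TZVP//B3LYP-D3(BJ)/def2-SVP in the gas phase. What bending each molecule into its saddle-point shape costs is told by a comparison: the electronic distortion energy of partner B at B3LYP-D3(BJ)/def2-SVP in the gas phase, 7.6 kcal/mol, is smaller than that of partner A, 59.8 kcal/mol. Against this cost stands an electronic interaction energy of -26.9 kcal/mol between the two distorted partners at the transition state at B3LYP-D3(BJ)/def2-SVP in the gas phase. A second functional returns a 57.5 kcal/mol barrier in electronic energy above the complex of the two partners at M06-2X/def2-TZVP//B3LYP-D3(BJ)/def2-SVP in the gas phase. The answer to the question of height is a 59.6 kcal/mol barrier in electronic energy above the complex of the two partners at ωB97M-V/def2-TZVP//B3LYP-D3(BJ)/def2-SVP in the gas phase. Against that value, the blind forecast of 50.0 kcal/mol for the barrier in electronic energy above the complex of the two partners at ωB97M-V/def2-TZVP//B3LYP-D3(BJ)/def2-SVP in the gas phase came out 9.6 kcal/mol too low.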